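Look at which groups sit on or next to the reacting atoms in `FC(F)(F)[C:4](=[CH2:2])[CH2:6][O:7][C:5]#[N:1]>>FC(F)(F)[C:4]([CH2:2][N:1]=[C:5]=[O:7])=[CH2:6]`. C4 carries the trifluoromethyl group, and it is the middle carbon of a three-carbon unit: the methylene end C2 is joined to it by a double bond, the methylene C6 by a single bond. C6 carries the oxygen O7, and O7 carries C5, the carbon of the cyano group, which ends in the nitrogen N1.

What do you get if you walk along this chain? You start at N1 and pass through C5, O7, C6 and C4 to reach C2, which makes six atoms in a row with a reactive end on each side: a nitrogen at one end, a methylene carbon at the other.

Now compare the two sides of the arrow. Which atoms have changed partners? In the product, N1 is bonded to C2, and O7 has parted from C6. So one new bond forms, N1-C2, and one breaks, O7-C6. What becomes of the bonds in between? C6-C4 rises to a double bond, and C4-C2 drops to a single bond, so the double bond now ends at the other methylene. The trifluoromethyl group stays on C4 throughout. At the other end of the chain, C5-O7 rises to a double bond, and N1-C5 drops from a triple to a double bond, which leaves an isocyanate group on C2. Does anything leave the molecule? Nothing does: every atom on the left reappears on the right, and neither side is drawn with a formal charge. At the saddle point, the six reacting atoms form a ring.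

How high is the barrier to this rearrangement? Each number in a solvent rests on single points at the gas-phase geometries, in electronic energy at B3LYP-D3(BJ)/def2-SVP, and is set against the gas phase; the barrier is counted from the minimum at the reactant end of the path; up to 0.5 kcal/mol counts as about the same. For this shift of the cyanate group, the calculation gives a barrier of 16.2 kcal/mol in the gas phase. The conductor-like model lowers the barrier by 0.2 kcal/mol in acetonitrile and lowers it by 0.1 kcal/mol in toluene: both count as about the same as in the gas phase. SMD lowers the barrier by 1.1 kcal/mol in acetonitrile and lowers it by 0.9 kcal/mol in toluene. For acetonitrile SMD leaves the barrier 0.9 kcal/mol below the conductor-like model's, the larger of the two gaps between the models. By charge is meant the IAO charge. The labelled atoms are the nitrogen N1, the methylene carbons C2 and C6, the carbon C4 that bears the trifluoromethyl group, the cyano carbon C5 and the oxygen O7, and at them N1-C2 forms, O7-C6 breaks, C5-O7 and C6-C4 rise to double bonds, N1-C5 drops from a triple to a double bond, and C4-C2 drops to a single bond. Signs aside, the labelled atoms bear 0.24 e more charge at the transition state than at the reactant end of the path. In every 100 steps computed alike whose labelled atoms bear over 0.10 e more charge, signs aside, at the transition state, acetonitrile in the conductor-like model lowers the barrier in 64, raises it in 16 and leaves it about the same in 20: this step belongs to the 20 with about the same barrier; in SMD acetonitrile lowers this step's barrier.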